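Start with what the drawing commits us to: `C=C/[CH:7]=[N+:1](/C)[O-:9].FC(F)(F)[N:4]=[CH2:5]>>C=C[C@@H:7]1[N:1](C)[O:9][CH2:5][N:4]1C(F)(F)F`. C7 carries a vinyl group and a hydrogen. N1, its neighbour, carries a methyl group and the formal positive charge, and O9 on N1 carries the formal negative charge. In the partner, N4 carries the trifluoromethyl group and is double-bonded to C5, a methylene end. Two bonds form, C7-N4 and O9-C5. C7-N1 drops to a single bond, and N4-C5 drops to a single bond. The ring of the product holds five atoms: C7, N1, O9, C5 and N4.

The step drawn here, read from left to right, is a 1,3-dipolar cycloaddition of a nitrone to an imine.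

The saddle point in question is the exo one. How high does it stand, and is its height one number or several? A height has no meaning until its terms are fixed. Unless something else is named, an energy here is an electronic energy at ωB97M-V/def2-TZVP on geometries from B3LYP-D3(BJ)/def2-SVP in the gas phase, and a barrier is counted from the separated molecules. In those terms the step has a barrier of 6.9 kcal/mol in electronic energy above the separated molecules at ωB97M-V/def2-TZVP//B3LYP-D3(BJ)/def2-SVP in the gas phase.

What happens once the vibrations of the molecules enter? The calculation assigns a barrier of 8.5 kcal/mol in electronic energy with zero-point energy above the separated molecules at ωB97M-V/def2-TZVP//B3LYP-D3(BJ)/def2-SVP in the gas phase. Going from electronic energy to electronic energy with zero-point energy at B3LYP-D3(BJ)/def2-SVP in the gas phase raises the barrier, counted from the separated molecules, by 1.6 kcal/mol.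

What of the enthalpy? The step shows a barrier of 7.8 kcal/mol in enthalpy above the separated molecules at ωB97M-V/def2-TZVP//B3LYP-D3(BJ)/def2-SVP in the gas phase. Going from electronic energy to enthalpy at B3LYP-D3(BJ)/def2-SVP in the gas phase moves the barrier, counted from the separated molecules, by 0.9 kcal/mol, which counts as about the same.

Free energy is the next thing to ask about, and here the step has a barrier of 22.0 kcal/mol in free energy (harmonic, 1 atm) above the separated molecules at ωB97M-V/def2-TZVP//B3LYP-D3(BJ)/def2-SVP in the gas phase. Going from electronic energy to free energy (harmonic, 1 atm) at B3LYP-D3(BJ)/def2-SVP in the gas phase raises the barrier, counted from the separated molecules, by 15.1 kcal/mol.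

Does the handling of the low modes matter? Handled differently, they give a barrier of 22.4 kcal/mol in free energy (low modes after Grimme, 1 atm) above the separated molecules at ωB97M-V/def2-TZVP//B3LYP-D3(BJ)/def2-SVP in the gas phase.

One choice remains open. For dissolved species, the standard state is the reference concentration, a fixed amount of substance per volume, at which the free energy of each species is counted. On that reference the harmonic treatment gives a barrier of 20.1 kcal/mol in free energy (harmonic, 1 M) above the separated molecules at ωB97M-V/def2-TZVP//B3LYP-D3(BJ)/def2-SVP in the gas phase. Going from electronic energy to free energy (harmonic, 1 M) at B3LYP-D3(BJ)/def2-SVP in the gas phase raises the barrier, counted from the separated molecules, by 13.2 kcal/mol. With the low modes handled differently, the same reference gives a barrier of 20.5 kcal/mol in free energy (low modes after Grimme, 1 M) above the separated molecules at ωB97M-V/def2-TZVP//B3LYP-D3(BJ)/def2-SVP in the gas phase.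

What do other levels say of the same saddle point? The barrier in electronic energy above the separated molecules in the gas phase, always with the saddle point and the minima on both sides as optimised at B3LYP-D3(BJ)/def2-SVP, comes to 5.0 kcal/mol at B3LYP-D3(BJ)/def2-SVP, 5.2 kcal/mol at B3LYP-D3(BJ)/6-31G(d), 7.5 kcal/mol at M06-2X/def2-TZVP, 8.1 kcal/mol at PBE0-D3(BJ)/def2-TZVP and 6.9 kcal/mol at ωB97M-V/def2-TZVP. Each of them can also be held against the level of the geometry. Set against B3LYP-D3(BJ)/def2-SVP, B3LYP-D3(BJ)/6-31G(d)//B3LYP-D3(BJ)/def2-SVP moves the barrier, counted from the separated molecules, by 0.2 kcal/mol, which counts as about the same, both in electronic energy in the gas phase. Set against B3LYP-D3(BJ)/def2-SVP, M06-2X/def2-TZVP//B3LYP-D3(BJ)/def2-SVP raises the barrier, counted from the separated molecules, by 2.5 kcal/mol, both in electronic energy in the gas phase. Set against B3LYP-D3(BJ)/def2-SVP, PBE0-D3(BJ)/def2-TZVP//B3LYP-D3(BJ)/def2-SVP raises the barrier, counted from the separated molecules, by 3.1 kcal/mol, both in electronic energy in the gas phase.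

Where, then, does the step lead?

The path has a -8.3 kcal/mol reaction energy in electronic energy between the minima at the two ends of the path at B3LYP-D3(BJ)/def2-SVP in the gas phase. The calculation gives a -15.8 kcal/mol reaction energy in electronic energy between the minima at the two ends of the path at ωB97M-V/def2-TZVP//B3LYP-D3(BJ)/def2-SVP in the gas phase.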